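For `CC[C:1]#[N+:9][CH2-:7].C[Si](C)(C)[C:4]#[CH:2]>>CC[C:1]1=[N:9][CH2:7][CH:2]=[C:4]1[Si](C)(C)C`, the bonds to make are C1-C4 and C7-C2, and the drawing breaks none. As drawn, from left to right, this step is a 1,3-dipolar cycloaddition of a nitrile ylide to an alkyne. The nitrile ylide is a chain of three heavy atoms, C1, N9 and C7. C1 carries an ethyl group and a triple bond to N9, which bears the formal plus charge; N9 is singly bonded to C7, a methylene end with the formal minus charge. In the alkyne, C4 bears the trimethylsilyl group and C2 is the terminal carbon with one hydrogen. C4-C2 is a triple bond in the alkyne and a double bond in the product. Each end of the ylide pairs with one alkyne carbon: C1 with the silyl-bearing C4, and the methylene C7 with the hydrogen-bearing C2. The product is a neutral five-membered ring of C1, N9, C7, C2 and C4. It has a double bond between C1 and N9, and C7 links N9 to C2. The ethyl group on C1 and the trimethylsilyl group on C4 stand on neighbouring ring carbons. The zero of every barrier is the separated molecules; a solvent model enters by single points alone, on the geometries optimised in the gas phase; one level serves throughout, B3LYP-D3(BJ)/def2-SVP, and the energies are electronic. The barrier of this step is 2.4 kcal/mol in the gas phase, 3.4 kcal/mol in a conductor-like polarizable continuum model of toluene, a shift of +1.0 kcal/mol with the change of medium. Among the steps counted for the class, 305 in all, the shifts centre on a median of +1.0 kcal/mol, with eight of ten inside +0.6 kcal/mol to +1.4 kcal/mol; this step, itself counted, lies within that span. For a further step that belongs to this class, to get the barrier in the conductor-like model of toluene, add 1.0 kcal/mol to the one in the gas phase; the margin on that is 0.4 kcal/mol, the farthest that the span runs from its median; the margin is as wide as the shift scatters in the class and says nothing of a model's accuracy. Put to this step, the rule gives 2.4 kcal/mol plus 1.0 kcal/mol, or 3.4 kcal/mol: to the tenth the barrier computed in the conductor-like model of toluene; the barrier in the gas phase, left as it is, lies 1.0 kcal/mol from the value computed in the conductor-like model of toluene.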